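`COC(=O)[C:6](S(C)(=O)=O)=[N+:9]=[N-:7].Br[C:2]#[CH:3]`

C6 of the diazo compound carries an ester group and a methylsulfonyl group, and the two nitrogens N9 and N7 extend from it in a row. The alkyne is small by comparison: a bromine on C2 and a single hydrogen on C3.

The step as drawn is `COC(=O)[C:6](S(C)(=O)=O)=[N+:9]=[N-:7].Br[C:2]#[CH:3]>>COC(=O)[C@@:6]1(S(C)(=O)=O)[N:9]=[N:7][C:2](Br)=[CH:3]1`.

The step drawn here, read from left to right, is a 1,3-dipolar cycloaddition of a diazo compound to an alkyne.

Reading the two sides against each other, C6 bonds to C3 and N7 bonds to C2, so C6, N9, N7, C2 and C3 close a ring of five atoms. C6-N9 drops to a single bond, and C2-C3 drops from a triple to a double bond. C6 keeps both of its groups, and the bromine stays on C2.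

How high is the pass on the way to this ring, and how many different numbers can honestly answer that? To begin, what follows is electronic energy at ωB97M-V/def2-TZVP on geometries from B3LYP-D3(BJ)/def2-SVP in the gas phase, with each barrier counted from the separated molecules, wherever nothing else is named. On that footing the saddle point presents a 21.4 kcal/mol barrier at ωB97M-V/def2-TZVP//B3LYP-D3(BJ)/def2-SVP in the gas phase, in electronic energy, above the separated molecules.

What becomes of this figure as the kind of energy changes? Zero-point energy enters next, and the calculation arrives at a 21.9 kcal/mol barrier at ωB97M-V/def2-TZVP//B3LYP-D3(BJ)/def2-SVP in the gas phase, in electronic energy with zero-point energy, above the separated molecules. The enthalpy of activation is the difference in enthalpy between the saddle point and the separated molecules, with vibrational and thermal energy included. For this kind of energy the saddle point shows a 21.4 kcal/mol barrier at ωB97M-V/def2-TZVP//B3LYP-D3(BJ)/def2-SVP in the gas phase, in enthalpy, above the separated molecules. Free energy is the next kind, and here the step faces a 32.9 kcal/mol barrier at ωB97M-V/def2-TZVP//B3LYP-D3(BJ)/def2-SVP in the gas phase, in free energy (harmonic, 1 atm), above the separated molecules. Treating the low modes after Grimme yields a 33.7 kcal/mol barrier at ωB97M-V/def2-TZVP//B3LYP-D3(BJ)/def2-SVP in the gas phase, in free energy (low modes after Grimme, 1 atm), above the separated molecules. A change of standard state gives a 31.0 kcal/mol barrier at ωB97M-V/def2-TZVP//B3LYP-D3(BJ)/def2-SVP in the gas phase, in free energy (harmonic, 1 M), above the separated molecules. Both choices applied at once give a 31.8 kcal/mol barrier at ωB97M-V/def2-TZVP//B3LYP-D3(BJ)/def2-SVP in the gas phase, in free energy (low modes after Grimme, 1 M), above the separated molecules.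

What do other levels make of the same geometries? One set of structures, the saddle point and the minima on both sides as optimised at B3LYP-D3(BJ)/def2-SVP, gives a barrier in electronic energy above the separated molecules in the gas phase of 15.9 kcal/mol at B3LYP-D3(BJ)/def2-SVP, 14.4 kcal/mol at B3LYP-D3(BJ)/6-31G(d), 19.4 kcal/mol at B3LYP-D3(BJ)/def2-TZVP, 24.0 kcal/mol at ωB97X-D/def2-TZVP and 21.4 kcal/mol at ωB97M-V/def2-TZVP. On the side of the basis set, with B3LYP-D3(BJ)/def2-SVP as the reference, B3LYP-D3(BJ)/6-31G(d)//B3LYP-D3(BJ)/def2-SVP gives a barrier, counted from the separated molecules, that is 1.5 kcal/mol lower, in electronic energy in the gas phase, and with B3LYP-D3(BJ)/def2-SVP as the reference, B3LYP-D3(BJ)/def2-TZVP//B3LYP-D3(BJ)/def2-SVP gives a barrier, counted from the separated molecules, that is 3.5 kcal/mol higher, in electronic energy in the gas phase. On changing the functional as well, with B3LYP-D3(BJ)/def2-SVP as the reference, ωB97X-D/def2-TZVP//B3LYP-D3(BJ)/def2-SVP gives a barrier, counted from the separated molecules, that is 8.1 kcal/mol higher, in electronic energy in the gas phase.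

What happens once a solvent surrounds the molecules? Two solvents each enter through two continuum models. For the first, going from the gas phase to a conductor-like polarizable continuum model of acetonitrile at B3LYP-D3(BJ)/def2-SVP, in electronic energy, raises the barrier, counted from the separated molecules, by 2.0 kcal/mol, and going from the gas phase to the SMD (solvation model based on density) continuum model of acetonitrile at B3LYP-D3(BJ)/def2-SVP, in electronic energy, moves the barrier, counted from the separated molecules, by 0.1 kcal/mol: the two values count as about the same. For the second, going from the gas phase to a conductor-like polarizable continuum model of toluene at B3LYP-D3(BJ)/def2-SVP, in electronic energy, raises the barrier, counted from the separated molecules, by 1.1 kcal/mol, and going from the gas phase to the SMD (solvation model based on density) continuum model of toluene at B3LYP-D3(BJ)/def2-SVP, in electronic energy, moves the barrier, counted from the separated molecules, by 0.4 kcal/mol: the two values count as about the same.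

Where does the step lead once the ring has closed? The step has a reaction energy of -42.4 kcal/mol at B3LYP-D3(BJ)/def2-SVP in the gas phase, in electronic energy, between the minima at the two ends of the path. It also has a reaction energy of -42.3 kcal/mol at ωB97M-V/def2-TZVP//B3LYP-D3(BJ)/def2-SVP in the gas phase, in electronic energy, between the minima at the two ends of the path.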